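Two bonds have to break in `C[C@:2]12[C@@H](C#N)[C@H](C(F)(F)F)[C@H:4]([N:6]=[N:8]1)[N:3]=[N:5]2>>C[C:2]1=[N:8][N:6]=[CH:4][C@@H](C(F)(F)F)[C@@H]1C#N.[N:3]#[N:5]`: C2-N5 and N3-C4. Nothing new has to be made between atoms that were apart. On the left, C2 carries the methyl group and C4 carries a hydrogen. Three bridges join these two carbons: the pair N3 and N5, the pair N6 and N8, and a two-carbon bridge with the cyano group on the carbon next to C2 and the trifluoromethyl group on the carbon next to C4. With N3 and N5 gone as dinitrogen, a six-membered ring remains on the right. In the same step C2-N8 rises to a double bond, C4-N6 rises to a double bond, N6-N8 drops to a single bond and N5-N3 rises to a triple bond.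

The step drawn here, read from left to right, is a retro-Diels-Alder loss of dinitrogen from the bridged adduct of an azine and an alkene or allene.

Anyone planning to make that ring has plain questions. How high is the barrier to losing dinitrogen from this adduct, how much energy does the step give back, and how far do those numbers differ from level to level?

The saddle point and the minima on both sides were optimised at B3LYP-D3(BJ)/def2-SVP, and each further level here is a single point on those structures. Unless something else is named, an energy here is an electronic energy at B3LYP-D3(BJ)/def2-SVP in the gas phase and a barrier is counted from the reactant at its lowest located minimum. The calculation gives an 8.7 kcal/mol barrier above the reactant at its lowest located minimum, in electronic energy at B3LYP-D3(BJ)/def2-SVP in the gas phase. The whole step comes with a -34.4 kcal/mol reaction energy between the separate, relaxed molecules of the two sides, in electronic energy at B3LYP-D3(BJ)/def2-SVP in the gas phase.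

Now the basis set changes. The saddle point then shows an 8.8 kcal/mol barrier above the reactant at its lowest located minimum, in electronic energy at B3LYP-D3(BJ)/6-31G(d)//B3LYP-D3(BJ)/def2-SVP in the gas phase. The two sides stand apart by a -32.5 kcal/mol reaction energy between the separate, relaxed molecules of the two sides, in electronic energy at B3LYP-D3(BJ)/6-31G(d)//B3LYP-D3(BJ)/def2-SVP in the gas phase. Set against B3LYP-D3(BJ)/def2-SVP, B3LYP-D3(BJ)/6-31G(d)//B3LYP-D3(BJ)/def2-SVP moves the barrier, counted from the reactant at its lowest located minimum, by 0.1 kcal/mol: the two values count as about the same; both barriers are in electronic energy in the gas phase.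

Next in line, on the same structures, is B3LYP/6-31G(d). Here the climb is an 8.5 kcal/mol barrier above the reactant at its lowest located minimum, in electronic energy at B3LYP/6-31G(d)//B3LYP-D3(BJ)/def2-SVP in the gas phase. For the two sides this single point has a -38.0 kcal/mol reaction energy between the separate, relaxed molecules of the two sides, in electronic energy at B3LYP/6-31G(d)//B3LYP-D3(BJ)/def2-SVP in the gas phase. Set against B3LYP-D3(BJ)/def2-SVP, B3LYP/6-31G(d)//B3LYP-D3(BJ)/def2-SVP moves the barrier, counted from the reactant at its lowest located minimum, by 0.2 kcal/mol: the two values count as about the same; both barriers are in electronic energy in the gas phase.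

Two further levels remain, M06-2X/6-311+G(d,p) and ωB97X-D/6-311+G(d,p), and they share a basis set. The first of them puts a 10.3 kcal/mol barrier above the reactant at its lowest located minimum, in electronic energy at M06-2X/6-311+G(d,p)//B3LYP-D3(BJ)/def2-SVP in the gas phase on this step. Its figure for the two sides is a -38.1 kcal/mol reaction energy between the separate, relaxed molecules of the two sides, in electronic energy at M06-2X/6-311+G(d,p)//B3LYP-D3(BJ)/def2-SVP in the gas phase. Set against B3LYP-D3(BJ)/def2-SVP, M06-2X/6-311+G(d,p)//B3LYP-D3(BJ)/def2-SVP raises the barrier, counted from the reactant at its lowest located minimum, by 1.6 kcal/mol; both barriers are in electronic energy in the gas phase.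

The second of them assigns the step an 11.9 kcal/mol barrier above the reactant at its lowest located minimum, in electronic energy at ωB97X-D/6-311+G(d,p)//B3LYP-D3(BJ)/def2-SVP in the gas phase. Across the two sides it has a -36.1 kcal/mol reaction energy between the separate, relaxed molecules of the two sides, in electronic energy at ωB97X-D/6-311+G(d,p)//B3LYP-D3(BJ)/def2-SVP in the gas phase. Set against B3LYP-D3(BJ)/def2-SVP, ωB97X-D/6-311+G(d,p)//B3LYP-D3(BJ)/def2-SVP raises the barrier, counted from the reactant at its lowest located minimum, by 3.2 kcal/mol; both barriers are in electronic energy in the gas phase.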